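`C[c:11]1[n:9][cH:7][cH:6][n:4][n:8]1.CS/[CH:10]=[CH:2]/C`

The new bonds to make, C11-C2 and C6-C10, are read off the drawing: `C[c:11]1[n:9][cH:7][cH:6][n:4][n:8]1.CS/[CH:10]=[CH:2]/C>>CS[C@@H:10]1[C@@H:6]2[CH:7]=[N:9][C@@:11](C)([N:8]=[N:4]2)[C@H:2]1C`. As drawn, from left to right, this step is a Diels-Alder reaction of an azine with an alkene. One partner is a methyl triazine, a six-membered ring of three nitrogens and three carbons. The other is an open-chain alkene with C2 and C10 as its two alkene carbons. The triazine's methyl group stands on C11, between N8 and N9, and C6, opposite C11 in the ring, carries a hydrogen. On the alkene, C2 carries a methyl group and a hydrogen, and C10 carries a hydrogen and the sulfur of the methylthio group. C11-C2 joins the two carbons that bear methyl groups; C6-C10 joins the ring carbon with its hydrogen to the carbon that bears sulfur. No bond breaks outright as drawn. C2-C10 drops to a single bond, as do C11-N8, C11-N9, N4-C6 and C7-C6. N8-N4 rises to a double bond, and N9-C7 does too. The product is one bicyclic molecule with C6 and C11 as its bridgeheads. Three two-atom bridges link them: C7 and N9, N4 and N8, C10 and C2. Each reaction energy is taken between the separate, relaxed molecules of the two sides; the geometries come from B3LYP-D3(BJ)/def2-SVP and stay the same at both levels; the energies are electronic, in the gas phase. For this step the calculation gives a reaction energy of -12.2 kcal/mol at M06-2X/def2-TZVP and of -15.7 kcal/mol at ωB97M-V/def2-TZVP, a shift of -3.5 kcal/mol. For this class (586 counted steps), the shift has a median of -3.1 kcal/mol, eight of ten from -3.7 kcal/mol to -2.6 kcal/mol; this step, one of those counted, lies inside that span. For a further step in this class, its reaction energy at M06-2X/def2-TZVP less 3.1 kcal/mol stands for the one at ωB97M-V/def2-TZVP, allowing 0.6 kcal/mol, as far as that span reaches from the median; the margin is on the shift between the two levels alone, not on how accurate either level is. On this step: -12.2 kcal/mol less 3.1 kcal/mol gives -15.3 kcal/mol, where ωB97M-V/def2-TZVP gives -15.7 kcal/mol, 0.4 kcal/mol away, inside the margin.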